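We start with what the drawing gives us: `CC[S+:2]([CH2:1][CH3:6])[CH-:9]c1cccc(Cl)c1>>[CH2:6]=[CH2:1].CC[S:2][CH2:9]c1cccc(Cl)c1`. S2 carries a formal positive charge and three carbons. One is the methylene carbon of an ethyl group that stays put. One is C1, the methylene carbon of a second ethyl group, whose methyl end is C6, and H6 is a hydrogen on C6. The third is C9, which bears a formal negative charge, one hydrogen and a chlorophenyl ring. H6-C9 forms, while H6-C6 and C1-S2 break. C6-C1 rises to a double bond, and S2 ends up as the neutral sulfur of a sulfide.

As drawn, from left to right, this step is an alpha',beta elimination of a free sulfonium ylide over five centres, the ylide carbon taking the beta hydrogen, giving an alkene and a sulfide.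

The forecaster reasoned that C9 would serve as an internal base for H6. It reasoned that their closeness would keep the barrier down. Sulfur's readiness to release C1 should help as well. The aryl ring should temper the basicity of C9, the forecaster argued. It thought that the unactivated hydrogen on C6 would make the proton transfer demanding. It reasoned that expulsion from sulfur would relieve the charge developing at C6. For the overall change, the forecaster reasoned that the ylide would lie high in energy against a neutral sulfide and an alkene. It argued that losing the charge separation and gaining the new bond from C9 to H6 would favour the products, and that the new pi bond would compensate for the lost C1-S2 bond. It expected a step that runs downhill.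

The setting, unless another is named: electronic energy, ωB97M-V/def2-TZVP//B3LYP-D3(BJ)/def2-SVP, the gas phase, with a barrier measured from the reactant at its lowest located minimum.

The climb to the saddle point comes out as a 22.5 kcal/mol barrier above the reactant at its lowest located minimum, in electronic energy at ωB97M-V/def2-TZVP//B3LYP-D3(BJ)/def2-SVP in the gas phase. The blind forecast of 24.0 kcal/mol for the barrier in electronic energy above the reactant at its lowest located minimum at ωB97M-V/def2-TZVP//B3LYP-D3(BJ)/def2-SVP in the gas phase proved 1.5 kcal/mol too high, which counts as a hit.

Now we walk through the kinds of energy for that same saddle point. Zero-point energy is the next term, and with it we write a 19.9 kcal/mol barrier above the reactant at its lowest located minimum, in electronic energy with zero-point energy at ωB97M-V/def2-TZVP//B3LYP-D3(BJ)/def2-SVP in the gas phase. Enthalpy brings us to a 19.5 kcal/mol barrier above the reactant at its lowest located minimum, in enthalpy at ωB97M-V/def2-TZVP//B3LYP-D3(BJ)/def2-SVP in the gas phase.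

The free energy of activation is the free energy of the saddle point minus that of the reactant, the quantity a rate constant answers to. On that line of the board stands a 20.8 kcal/mol barrier above the reactant at its lowest located minimum, in free energy (harmonic, 1 atm) at ωB97M-V/def2-TZVP//B3LYP-D3(BJ)/def2-SVP in the gas phase. The low modes get their own treatment next, and that leaves us a 20.5 kcal/mol barrier above the reactant at its lowest located minimum, in free energy (low modes after Grimme, 1 atm) at ωB97M-V/def2-TZVP//B3LYP-D3(BJ)/def2-SVP in the gas phase. The standard state comes last, with a 20.8 kcal/mol barrier above the reactant at its lowest located minimum, in free energy (harmonic, 1 M) at ωB97M-V/def2-TZVP//B3LYP-D3(BJ)/def2-SVP in the gas phase and a 20.5 kcal/mol barrier above the reactant at its lowest located minimum, in free energy (low modes after Grimme, 1 M) at ωB97M-V/def2-TZVP//B3LYP-D3(BJ)/def2-SVP in the gas phase.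

What about the starting point of the count? The path has its own end to count from, and there we write a 22.5 kcal/mol barrier above the minimum at the reactant end of the path, in electronic energy at ωB97M-V/def2-TZVP//B3LYP-D3(BJ)/def2-SVP in the gas phase.

Where does the step lead? The step delivers a reaction energy of -21.4 kcal/mol between the minima at the two ends of the path, in electronic energy at ωB97M-V/def2-TZVP//B3LYP-D3(BJ)/def2-SVP in the gas phase. We also write a reaction energy of -22.7 kcal/mol between the minima at the two ends of the path, in electronic energy at B3LYP-D3(BJ)/def2-SVP in the gas phase. Finally we have a reaction energy of -20.2 kcal/mol between the separate, relaxed molecules of the two sides, in electronic energy at ωB97M-V/def2-TZVP//B3LYP-D3(BJ)/def2-SVP in the gas phase. The blind forecast of -15.0 kcal/mol for the reaction energy in electronic energy between the separate, relaxed molecules of the two sides at ωB97M-V/def2-TZVP//B3LYP-D3(BJ)/def2-SVP in the gas phase proved 5.2 kcal/mol too high.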